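Notes to self on the azide plus alkyne ring closure, `Fc1ccc([N:2]=[N+:7]=[N-:3])cc1.C[C:4]#[C:9]C=O>>C[c:4]1[n:2](-c2ccc(F)cc2)[n:7][n:3][c:9]1C=O`.

Start with what sits where. The azide `Fc1ccc([N:2]=[N+:7]=[N-:3])cc1` is a chain of three nitrogens. N2 is the inner end and carries the para-fluorophenyl ring. N7 is the middle atom and is drawn with the positive formal charge. N3 is the free terminus and is drawn with the negative formal charge. The alkyne `C[C:4]#[C:9]C=O` has two different ends: C4 carries a methyl group, C9 carries the aldehyde group. In the product `C[c:4]1[n:2](-c2ccc(F)cc2)[n:7][n:3][c:9]1C=O` the aryl-bearing N2 is joined to the methyl-bearing C4, and the terminal N3 is joined to the aldehyde-bearing C9. The aryl group and the methyl group therefore end up on neighbouring ring atoms, and the product ring has five members: N2, N7, N3, C9, C4.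

Bond bookkeeping. N2-C4 forms and N3-C9 forms. Nothing is drawn as breaking outright. The triple bond between C4 and C9 is spent in making the ring, and the formal charges on N7 and N3 are gone in the product. At the transition state the reacting atoms form a ring of five atoms.

Questions to carry along the path. Where do the two nitrogen-carbon contacts stand at the reactant end of the stretch, and what is the energy there? How high is the top, and where on the path does it lie? Do the two new bonds change together or one after the other? Where do things stand on the product side?

Conventions, so that I do not mix things up when I reread this: energies are given in electronic energy at B3LYP-D3(BJ)/def2-SVP in the gas phase, unless something else is named, and a barrier is counted from the complex of the two partners. Also, by bond order is meant the Wiberg bond order in the IAO basis.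

Reactant end. The things to look at are the two gaps between the azide ends and the alkyne carbons, each with its bond order. In the calculation, at 2% of the stretch of the path in which the bonds change the electronic energy at B3LYP-D3(BJ)/def2-SVP in the gas phase is 13.4 kcal/mol above the complex of the two partners, with N2-C4 at 2.46 Å (bond order 0.08), N3-C9 at 2.54 Å (0.06).

Next, the top of the profile. The climb comes out as a 20.3 kcal/mol barrier in electronic energy above the complex of the two partners at B3LYP-D3(BJ)/def2-SVP in the gas phase. A single-point check on the same geometries gives a 23.7 kcal/mol barrier in electronic energy above the complex of the two partners at ωB97M-V/def2-TZVP//B3LYP-D3(BJ)/def2-SVP in the gas phase. As for its place, the transition state comes at 32% of the stretch of the path in which the bonds change. The computed profile also settles its own shape: the path runs in one stage.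

Now the product side. Same two contacts, same two bond orders, plus the sign of the energy against the complex. Here at 75% of the stretch of the path in which the bonds change the electronic energy at B3LYP-D3(BJ)/def2-SVP in the gas phase is 11.3 kcal/mol below the complex of the two partners, with N2-C4 at 1.70 Å (bond order 0.87), N3-C9 at 1.66 Å (0.93).

That leaves the question of order between the aryl-side bond and the aldehyde-side bond, which is the one I care about for an alkyne with unlike ends. Followed over the whole stretch, along the path N3-C9 and N2-C4 change together.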